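`F/[CH:9]=[CH:7]/[CH:4]=[CH2:2].CNC(=O)[CH:8]=[CH2:1]`

Let us start on the left of the board with what is drawn. The diene is `[CH2:2]=[CH:4]/[CH:7]=[CH:9]/F`, and its two ends differ: C9 carries fluorine, while C2 is a bare methylene end. Its partner has a double bond between C1 and C8. Here C1 is again a bare methylene end, and C8 carries the group that varies through the series.

We write one member out in full, with its labels: `F/[CH:9]=[CH:7]/[CH:4]=[CH2:2].CNC(=O)[CH:8]=[CH2:1]>>CNC(=O)[C@H:8]1[C@H:9](F)[CH:7]=[CH:4][CH2:2][CH2:1]1`. Two bonds form, C2-C1 and C9-C8, and the reacting atoms make a ring of six atoms at the transition state. In the diene, C4-C7 rises to a double bond, while C2-C4 drops to a single bond and C7-C9 drops to a single bond. In the partner, C1-C8 drops to a single bond. The product of this member, `CNC(=O)[C@@H:8]1[CH2:1][CH2:2][CH:4]=[CH:7][C@H:9]1F`, is a six-membered ring with fluorine on C9 and the varied group on the neighbouring C8.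

Now we line up the partners: `[CH2:1]=[CH:8]C(=O)NC` for the methylcarbamoyl member, `[CH2:1]=[CH:8]C(=O)N(C)C` for the dimethylcarbamoyl member, `[CH2:1]=[CH:8]C=O` for the formyl member and `[CH2:1]=[CH:8]C(N)=O` for the carbamoyl member. In all of them C8 is bonded to a carbonyl carbon. What changes is the other atom attached to that carbonyl carbon, beside its oxygen. The formyl member has hydrogen there. The other three have nitrogen, and that nitrogen bears one methyl group in the methylcarbamoyl member, two in the dimethylcarbamoyl member, and none in the carbamoyl member.

What should that do to the barrier? The forecaster reasoned that the barrier would depend mainly on how strongly the carbonyl group withdraws electron density from C8 and C1. It reasoned that the formyl group would be the strongest acceptor because nothing would donate into its carbonyl carbon. The forecaster thought that amide groups would be much weaker acceptors, since the nitrogen lone pair should donate into the carbonyl and damp its pull on the alkene. It argued that each added methyl on nitrogen would make the nitrogen a better donor and would disturb the planarity of the conjugated system. The forecaster expected that the two methyl groups of the dimethylamide would twist it out of conjugation. The forecaster expected the barrier to rise from formyl to carbamoyl, then to methylcarbamoyl, then to dimethylcarbamoyl.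

We need numbers now, and with them a convention: the level is ωB97M-V/def2-TZVP//B3LYP-D3(BJ)/def2-SVP in the gas phase and the energies are given in electronic energy, unless something else is named; a barrier is counted from the separated molecules.

Now the barriers. The blind forecast that the barriers would rise in the order the formyl member, the carbamoyl member, the methylcarbamoyl member and the dimethylcarbamoyl member does not hold: in rising order of the barrier in electronic energy above the separated molecules at ωB97M-V/def2-TZVP//B3LYP-D3(BJ)/def2-SVP in the gas phase: the dimethylcarbamoyl member, 14.7 kcal/mol; the carbamoyl member, 15.8 kcal/mol, and the methylcarbamoyl member, 15.9 kcal/mol, about the same; the formyl member, 17.1 kcal/mol. The series covers a range of 2.4 kcal/mol between the lowest and the highest value of the barrier in electronic energy above the separated molecules at ωB97M-V/def2-TZVP//B3LYP-D3(BJ)/def2-SVP in the gas phase in the series.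

Which other quantity moves from member to member? We take one at a time, and the reaction energy comes next. In rising order of the reaction energy in electronic energy between the separate, relaxed molecules of the two sides at ωB97M-V/def2-TZVP//B3LYP-D3(BJ)/def2-SVP in the gas phase: the carbamoyl member, -49.8 kcal/mol, and the dimethylcarbamoyl member, -49.8 kcal/mol, and the methylcarbamoyl member, -49.5 kcal/mol, about the same; the formyl member, -46.2 kcal/mol.

Now the geometry of the saddle point, starting with the forming bond at the fluorine-bearing carbon. In rising order of the length of C9-C8 at the transition state: the carbamoyl member, 2.42 Å, and the methylcarbamoyl member, 2.42 Å, and the dimethylcarbamoyl member, 2.45 Å, about the same; the formyl member, 2.58 Å. For C2-C1, the three members with nitrogen show C2-C1 at 2.12 Å at the transition state of the methylcarbamoyl member, C2-C1 at 2.09 Å at the transition state of the dimethylcarbamoyl member and C2-C1 at 2.13 Å at the transition state of the carbamoyl member. In the formyl member we find C2-C1 at 2.05 Å at the transition state of the formyl member.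

We turn from lengths to bond orders: by bond order is meant the Wiberg bond order in the IAO basis, at B3LYP-D3(BJ)/def2-SVP. The transition state is early in all four members. How far have the two forming bonds come in each member? On average the two forming bonds stand at 34% of their change in bond order at the transition state of the methylcarbamoyl member, and on average the two forming bonds stand at 35% of their change in bond order at the transition state of the dimethylcarbamoyl member. For the other pair, on average the two forming bonds stand at 33% of their change in bond order at the transition state of the formyl member, and on average the two forming bonds stand at 34% of their change in bond order at the transition state of the carbamoyl member.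

How evenly do the two forming bonds change? In rising order of the synchronicity at the transition state: the formyl member, 0.63; the dimethylcarbamoyl member, 0.75, and the carbamoyl member, 0.78, and the methylcarbamoyl member, 0.78, about the same.

The formyl member adds one fact of its own. At the transition state of the formyl member, C2-C1 is further along than C9-C8.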